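`[CH3:8][OH:3].CC(C)(c1ccccn1)[CH:9]=[O:1]>>[CH2:8]=[O:3].CC(C)(c1ccccn1)[CH2:9][OH:1]`

`[CH3:8][OH:3].CC(C)(c1ccccc1F)[CH:9]=[O:1]>>[CH2:8]=[O:3].CC(C)(c1ccccc1F)[CH2:9][OH:1]`

Taken from left to right as drawn, the one reaction is an uncatalysed transfer of two hydrogens from an alcohol to a carbonyl group and so is the other.

The single change between the two structures is one group on the carbonyl partner: the 2-pyridyl member carries a 2-pyridyl ring, and the 2-fluorophenyl member carries a 2-fluorophenyl ring. The ring nitrogen of the 2-pyridyl member stands where the 2-fluorophenyl member has a ring carbon bearing fluorine, next to the carbon of attachment. On the left-hand side of each reaction stand methanol, with H8 on C8 and H3 on O3, and an aldehyde, whose carbonyl carbon C9 is double-bonded to O1. On the right-hand side stand formaldehyde, built on C8 and O3, and a primary alcohol. The right-hand side has two bonds that the left-hand side has not, H8-C9 and H3-O1; H8-C8 and O3-H3 are gone. C8-O3 rises to a double bond, and C9-O1 drops to a single bond. The changed group stands on none of these atoms and next to none of them: C9 is bonded to a carbon that bears two methyl groups and the ring. The ring's attachment carbon lies two bonds from C9, the nitrogen of the 2-pyridyl member three bonds, and the fluorine of the 2-fluorophenyl member four bonds. The group belongs to the aldehyde on the left-hand side and to the alcohol on the right-hand side.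

For both members the reaction energy is taken between the separate, relaxed molecules of the two sides, right-hand side less left-hand side; lower means more negative or less positive, and a lower member is named only where the two differ by more than 1.0 kcal/mol; gas phase and electronic energy are common to the four reaction energies; reactants and products keep the structures optimised at B3LYP-D3(BJ)/def2-SVP, at whichever level their energy is computed. At B3LYP-D3(BJ)/def2-SVP the 2-pyridyl member shows a reaction energy of 0.4 kcal/mol, the 2-fluorophenyl member one of 3.3 kcal/mol: the 2-pyridyl member is lower in reaction energy by 2.9 kcal/mol. The 2-pyridyl member has a reaction energy of 2.4 kcal/mol at ωB97M-V/def2-TZVP, the 2-fluorophenyl member one of 3.3 kcal/mol; the two differ by 0.9 kcal/mol: too close to call. The 2-fluorophenyl member's reaction energy less the 2-pyridyl member's equals the energy of an exchange on paper, in which the 2-fluorophenyl member's reaction runs forwards and the 2-pyridyl member's backwards. Between B3LYP-D3(BJ)/def2-SVP and ωB97M-V/def2-TZVP the shifts in reaction energy are +2.0 kcal/mol for the 2-pyridyl member, 0.0 kcal/mol for the 2-fluorophenyl member: the difference goes from +2.9 kcal/mol to +0.9 kcal/mol, a change of 2.0 kcal/mol. For this class the count runs over 249 pairs, which draw on 225 reactions: signs aside, the median is 0.6 kcal/mol for a reaction energy's shift and 0.5 kcal/mol for a difference's change, and 1.2 kcal/mol bounds the change in eight pairs out of ten; 157 pairs can be ranked at B3LYP-D3(BJ)/def2-SVP, and at ωB97M-V/def2-TZVP the ranking is unchanged in 139, reversed in none and lost, as too close, in 18; this pair was itself counted. In the case of one more pair from this class, the difference at ωB97M-V/def2-TZVP can be put equal to the one at B3LYP-D3(BJ)/def2-SVP, a rule that is off by 1.2 kcal/mol or less eight times out of ten; the lower member stays the lower in 139 of 157 pairs that can be ranked; the 0.5 kcal/mol of a difference compares with 0.6 kcal/mol for a reaction energy on its own: larger, though not double; whether either level is right in itself, these counts do not say. Held against that rule, this pair's difference changes by 2.0 kcal/mol, outside the rule's 1.2 kcal/mol; the 2-pyridyl member lies lower at B3LYP-D3(BJ)/def2-SVP, while at ωB97M-V/def2-TZVP no lower member can be named.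

How often such an estimate holds was counted on some computed cases of the class; for further cases it may hold less often.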